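`C[C@@:6]12C[C@@H](C(F)(F)C(F)(F)F)[C@@H:1]([CH:9]=[N:5]1)[N:4]=[N:7]2`

Which of the bonds C6-N7, N4-C1, N7-N4, C6-N5, C1-C9 and C9-N5 have to be made or broken in `C[C@@:6]12C[C@@H](C(F)(F)C(F)(F)F)[C@@H:1]([CH:9]=[N:5]1)[N:4]=[N:7]2>>C[C:6]1=[N:5][CH:9]=[CH:1][C@H](C(F)(F)C(F)(F)F)C1.[N:4]#[N:7]`, and what barrier does this step have?

The step drawn here, read from left to right, is a retro-Diels-Alder loss of dinitrogen from the bicyclic adduct of an azine and an alkene.

Two bonds break, C6-N7 and N4-C1, and no pair of atoms that stands apart in the reactant becomes bonded. The reactant `C[C@@:6]12C[C@@H](C(F)(F)C(F)(F)F)[C@@H:1]([CH:9]=[N:5]1)[N:4]=[N:7]2` is a bicycle with the bridgeheads C6 and C1, joined by three bridges of two atoms each. One bridge is the azo unit, N7 on C6 and N4 on C1, with a double bond between the two nitrogens. The second is the imine unit, N5 on C6 and C9 on C1, with a double bond between C9 and N5. The third is a saturated pair of carbons: a methylene group on C6 and, on C1, a ring carbon with one hydrogen and a pentafluoroethyl group. Any two bridges close a six-membered ring with the bridgeheads. C6 carries a methyl group as its fourth substituent, and C1 a hydrogen.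

With both bonds gone, the azo bridge leaves as dinitrogen `[N:4]#[N:7]`, and N7-N4 rises to a triple bond. In the six-membered ring that remains, `C[C:6]1=[N:5][CH:9]=[CH:1][C@H](C(F)(F)C(F)(F)F)C1`, C6-N5 rises to a double bond, C1-C9 rises to a double bond and C9-N5 drops to a single bond. C6 is now an imine carbon bearing the methyl group, and C1 an alkene carbon bearing its one hydrogen.

Geometries from B3LYP-D3(BJ)/def2-SVP; on them electronic energies in the gas phase, barriers from the reactant at its lowest located minimum.

This step's barrier is 6.6 kcal/mol at B3LYP/def2-SVP and 7.0 kcal/mol at B3LYP-D3(BJ)/def2-SVP: it moves by +0.4 kcal/mol.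

Of its class 376 steps are computed alike: for them that move has a median of +0.3 kcal/mol, and eight of ten lie between +0.1 kcal/mol and +0.6 kcal/mol: this step lies inside that span.

In the median the class hardly moves, by +0.3 kcal/mol: what matters is the allowance; for a next step computed alike expect the barrier at B3LYP-D3(BJ)/def2-SVP within 0.3 kcal/mol of its barrier at B3LYP/def2-SVP plus the class's median: in the class itself that held for eight of ten or more of the steps.

Left as it stands, this step's 6.6 kcal/mol at B3LYP/def2-SVP lies 0.4 kcal/mol from its barrier at B3LYP-D3(BJ)/def2-SVP; the class's median added gives a sum of 6.9 kcal/mol, 0.1 kcal/mol away: within the allowance.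

This step does not belong to the 376 steps counted.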